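Which groups sit on or next to the reacting atoms in `COc1ccc([C@@H:3](C)[c:5]2[n:2][o:9][c:7](=O)[o:1]2)cc1>>COc1ccc([C@@H:3](C)[N:2]=[C:5]=[O:1])cc1.O=[C:7]=[O:9]`? As drawn, from left to right, this step is a loss of carbon dioxide from a dioxazolone to an isocyanate (the Lossen type).

C3 carries a hydrogen, a methyl group and a benzene ring with a methoxy group para to the point of attachment. Its fourth partner on the left is C5, a carbon of the dioxazolone ring. C5 has N2 and O1 as neighbours in that ring, and C3 is a stereocentre.

What is the molecule on the left? It is a single molecule, and its dioxazolone is a five-membered ring running C5, N2, O9, C7, O1 and back to C5. N2 is bound to O9, while O9 and O1 are both bound to C7, which also bears a carbonyl oxygen outside the ring.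

What stands on the right? There are two molecules. The isocyanate `COc1ccc([C@@H:3](C)[N:2]=[C:5]=[O:1])cc1` ends in a chain of N2, C5 and O1, drawn with two double bonds, and O1 is its terminal atom. Carbon dioxide `O=[C:7]=[O:9]` has C7 at its centre, double-bonded to O9 and to the carbonyl oxygen of the left side.

Which bonds are new and which are gone? C3-N2 forms, and it is the one new bond. Three bonds break: C3-C5, N2-O9 and C7-O1. C3 passes from C5 to N2. The ring divides into two parts, with N2, C5 and O1 in one and C7 and O9 in the other. C5-O1 rises to a double bond, and O9-C7 rises to a double bond.

By reaction energy is meant the difference between the separate, relaxed molecules of the two sides; the geometries come from B3LYP-D3(BJ)/def2-SVP and stay the same at both levels; the energies are electronic, in the gas phase.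

At B3LYP/def2-SVP this step's reaction energy is -43.3 kcal/mol; at B3LYP-D3(BJ)/def2-SVP it is -39.6 kcal/mol; that is a shift of +3.7 kcal/mol.

In this class, with 256 steps counted, the median shift is +3.5 kcal/mol, with eight of ten between +3.2 kcal/mol and +4.2 kcal/mol; among those counted, this step lies inside that span.

For a further step of this class, the estimate of the reaction energy at B3LYP-D3(BJ)/def2-SVP is the value at B3LYP/def2-SVP plus 3.5 kcal/mol, allowing 0.7 kcal/mol, as far as that span reaches from the median; that margin is on the change of level alone.

This step by the rule: -43.3 kcal/mol plus 3.5 kcal/mol comes to -39.8 kcal/mol, against -39.6 kcal/mol at B3LYP-D3(BJ)/def2-SVP; the difference, 0.2 kcal/mol, is inside the margin.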